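Start with the rings: a benzene ring with a methoxy group is joined by a single bond to a five-membered pyrazole ring, and the pyrazole carbon beside that junction carries a benzene ring with hydroxyl groups, `[O:2](C)[c:10]1[c:5]([cH:3]ccc1)-[c:9]1[cH:8][nH][n:4][c:1]1-[c:7]1[cH:12]cc(cc1[OH:13])O`, compound P. The partner keeps the methoxy-bearing benzene ring but joins it to a six-membered pyrimidine ring, which carries a phenyl ring and an amino group, `c1ccc[c:14](-[c:18]2nc(N)n[cH:21][c:16]2-[c:22]2[cH:19]ccc[c:15]2[O:20]C)c1`, compound Q. A neural network potential named OrbMol v2 provided both energies and geometries. The bonds to watch are C5-C9 in P and C22-C16 in Q, each a single bond between aromatic rings. In each the step is a biaryl-type turn through the plane. Now list the neighbours of each bond. Next to the axis of compound P, C10 bears a methoxy group, C3 bears a hydrogen, C1 bears an aryl ring and C8 bears a hydrogen. Of the four atoms beside the axis of compound Q, C18 bears an aryl ring, C21 bears a hydrogen, C15 bears a methoxy group and C19 bears a hydrogen. The neighbours line up one for one, and the difference at the moving part is the ring holding them: C9 sits in a five-membered ring, C16 in a six-membered ring. The molecules differ in more than the groups next to the axis. Further out, P has hydroxyl groups on its aryl ring and a ring nitrogen carrying hydrogen, while Q has an amino group and a plain phenyl ring.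

Take compound P first. At the saddle point C10 of compound P faces C8 and C3 faces C1. At the saddle point the twist of one ring against the other of compound P comes to 1°; it is about 50° in the first minimum and about 40° in the second minimum. The dihedral angle C10-C5-C9-C1 of compound P measures -179° in the transition state. C5-C9 of compound P is 1.48 Å in the first minimum, 1.48 Å at the transition state and 1.47 Å in the second minimum. The angle C5-C9-C1 of compound P moves from 129° through 129° at the saddle point to 128°. O2 is the methoxy oxygen and H8 sits on C8. On the edge where C10 of compound P faces C8, the closest contact at the transition state is O2···H8 at 2.21 Å. H3 sits on C3, and C7 is the aryl carbon bonded to C1. On the edge where C3 of compound P faces C1, the closest contact at the transition state is H3···C7 at 2.32 Å. Next, find H13 on the hydroxyl beside C7, and N4 in the pyrazole ring, bonded to C1. The contact H13···N4 of compound P reads 2.8 Å at the saddle point, against 1.9 Å in the first minimum and 3.4 Å in the second minimum. A turn about C1-C7 of compound P comes with the motion. Energies come next. The scale is gas-phase electronic energy, from the first minimum. The path of P crosses a saddle point 5.7 kcal/mol above the start for compound P. One starting conformer of each molecule was followed. Counted from the start, the final form of compound P is 3.1 kcal/mol higher. That leaves 2.6 kcal/mol for the reverse step of compound P.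

Now compound Q. At the saddle point C15 of compound Q faces C21 and C19 faces C18. In the first minimum the angle between the two ring planes of compound Q is about 60°, at the saddle point 5°, in the second minimum about 60°. Here O20 is the methoxy oxygen and H21 sits on C21. Where C15 of compound Q passes C21, the nearest approach is O20···H21 at 1.98 Å. The phenyl ring hangs on C18-C14. C18-C14 of compound Q turns as well on the way. The path of Q crosses a 12.7 kcal/mol barrier for compound Q. The end of compound Q lies at 0.1 kcal/mol against the start, which counts as level.

Now set the pair side by side. From compound P to compound Q the barrier goes up by 7.0 kcal/mol. Keep the ring sizes beside that figure when rereading these notes. Each molecule has one located saddle point here, and others may exist. One last line on method for the file. The potential stands in for ωB97M-V/def2-TZVPD.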